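`C[C:4]1=[CH:7][C:2](=O)[C@@:6]1(C)c1cccnc1`

The reactant is built on a four-membered ring that holds a carbonyl group. In that ring, C2 is the carbonyl carbon, and C6 next to it is a quaternary carbon bearing a methyl group and a pyridyl group. C4 bears the second methyl group and is joined by the ring double bond to C7, which carries one hydrogen and closes the ring at C2. The step, with labels on the reacting atoms, is `C[C:4]1=[CH:7][C:2](=O)[C@@:6]1(C)c1cccnc1>>C/[C:4]([CH:7]=[C:2]=O)=[C:6](/C)c1cccnc1`. As drawn, from left to right, this step is an electrocyclic ring opening of a cyclobutenone to a vinylketene. Read from the two structures, C2-C6 breaks, C7-C4 drops to a single bond, C4-C6 rises to a double bond and C2-C7 rises to a double bond.

The forecaster reasoned that release of the four-membered ring should drive the opening. It expected the carbonyl group to help, because the developing ketene and the forming conjugated system would be stabilised throughout. The forecaster thought that the pyridyl group could begin to conjugate with the forming C4-C6 double bond at the transition state. It expected the two methyl groups to favour the cleavage as well. The forecaster concluded that the barrier should lie somewhat below that of a plain cyclobutene opening. The forecaster judged the reaction to be close to thermoneutral, with the gain from opening the ring balanced by the loss of what it mistook for cyclic conjugation (C6 is saturated, so the ring has only enone conjugation) and the cost of a cumulated ketene. It inferred that the transition state should be central along the path. The forecaster argued that bond breaking and electronic reorganisation would be inseparable, and it expected a path of a single stage through one transition state.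

For the energies that come next, barriers are counted from the minimum at the reactant end of the path; unless something else is named they are given in electronic energy, in the gas phase, at B3LYP-D3(BJ)/def2-SVP. Throughout, the bond orders are of Wiberg's kind, in the IAO basis. The bond to look at along the path is C2-C6: at 3% of the stretch of the path in which the bonds change the electronic energy at B3LYP-D3(BJ)/def2-SVP in the gas phase is 10.3 kcal/mol above the minimum at the reactant end of the path, with C2-C6 at 1.67 Å (bond order 0.81). Next comes C2-C6 once more: at 51% of that stretch the energy is 23.9 kcal/mol, with C2-C6 at 2.08 Å (bond order 0.45). The point at 51% of that stretch is not the path's end: its energy stands 24.4 kcal/mol above the minimum at the product end of the path. The calculation finds a reaction energy in electronic energy between the minima at the two ends of the path at B3LYP-D3(BJ)/def2-SVP in the gas phase that comes to -0.5 kcal/mol.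

How high is the saddle point? The calculation gives a barrier of 24.5 kcal/mol in electronic energy above the minimum at the reactant end of the path at B3LYP-D3(BJ)/def2-SVP in the gas phase. Beside it stands a barrier of 29.3 kcal/mol in electronic energy above the minimum at the reactant end of the path at ωB97M-V/def2-TZVP//B3LYP-D3(BJ)/def2-SVP in the gas phase. The blind forecast of 26.0 kcal/mol for the barrier in electronic energy above the minimum at the reactant end of the path at B3LYP-D3(BJ)/def2-SVP in the gas phase lies 1.5 kcal/mol over the calculated value and counts as a hit.

Where does the transition state lie? The transition state lies at 58% of the stretch of the path in which the bonds change. On its place along the path, the blind forecast that the transition state would be central does not hold: judged by how far the bond changes have come, the transition state is late. The forecast that the path would run in one stage holds: the path has a single stage.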